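The bonds to make and break in `N#Cc1ccc([C@H:5]2[CH:1]=[CH:7][CH2:4][CH:2]=[CH:10]2)cc1>>N#Cc1ccc(-[c:5]2[cH:1][cH:7][cH:4][cH:2][cH:10]2)cc1.[H][H]` are three: H5-H4 forms, H5-C5 breaks and C4-H4 breaks. Everything else in the scheme is a rearrangement of the ring bonds.

Start with the reactant, `N#Cc1ccc([CH:5]2[CH:1]=[CH:7][CH2:4][CH:2]=[CH:10]2)cc1`. It has a six-membered carbon ring with two double bonds, C1-C7 and C2-C10, and two saturated carbons, C5 and C4. C5 carries H5, its one hydrogen, and an aryl group with the cyano group at its para position. C4 is a methylene carbon: it carries H4 and a second hydrogen, and that second hydrogen stays on the ring. Walk around the ring from C5 and the atoms come as C1, C7, C4, C2, C10, and back to C5. So C5 and C4 stand opposite each other, with two ring carbons on each side. The two hydrogens that leave start on opposite corners of the ring, one on each saturated carbon, and they leave as one molecule, `[H][H]`.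

Now count the hydrogens. The reactant ring has two on C4, one on C5, and one on each of C1, C7, C2 and C10. The product ring keeps five, one on every carbon apart from C5, which bears the aryl group. Around the ring, C5-C1, C5-C10, C7-C4 and C4-C2 gain double-bond character, and C1-C7 and C2-C10, drawn double in the reactant, stop being plain double bonds. All six ring bonds become bonds of a second benzene ring in `N#Cc1ccc(-[c:5]2[cH:1][cH:7][cH:4][cH:2][cH:10]2)cc1`. The ring with the cyano group is a spectator: none of its atoms is labelled, and its link to C5 is drawn single on both sides of the arrow.

For a synthetic chemist the question is plain: how high is the barrier to taking one hydrogen off each of those two opposite carbons as one molecule?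

Each number in a solvent rests on single points at the gas-phase geometries, in electronic energy at B3LYP-D3(BJ)/def2-SVP, and is set against the gas phase; the barrier is counted from the minimum at the reactant end of the path; up to 0.5 kcal/mol counts as about the same. For this step the calculation finds a barrier of 45.4 kcal/mol in the gas phase. The conductor-like model lowers the barrier by 0.3 kcal/mol in acetonitrile and lowers it by 0.1 kcal/mol in toluene: both count as about the same as in the gas phase. SMD lowers the barrier by 0.1 kcal/mol in acetonitrile and raises it by 0.2 kcal/mol in toluene: both count as about the same as in the gas phase. The conductor-like model and SMD lie within 0.5 kcal/mol of each other in the barrier, for each solvent. Charges are IAO charges. The named atoms are the six ring carbons C5, C1, C7, C4, C2 and C10 and the two hydrogens H5 and H4; at them H5-C5 and C4-H4 break, H5-H4 forms, and all six carbon-carbon bonds of that ring change order. The named atoms bear 0.36 e less charge, whatever its sign, at the transition state than at the reactant end of the path. Take 100 steps computed alike whose named atoms bear over 0.10 e less charge, signs aside, at the transition state: acetonitrile in the conductor-like model lowers the barrier in 31 of them, leaves it about the same in 36 and raises it in 33; this step is among the 36 with about the same barrier; in SMD acetonitrile leaves this step's barrier about the same.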